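Let us begin with what the forecaster could see. It saw the two structures, the bonds that change, the level, the medium and the question. It saw no number of the calculation. We put the same thing on the board for ourselves: `CO[C@H:8]1[C:7](=O)[CH:5]=[C:9]1[N+](=O)[O-]>>CO/[CH:8]=[C:9](/[N+](=O)[O-])[CH:5]=[C:7]=O`.

As drawn, from left to right, this step is an electrocyclic ring opening of a cyclobutenone to a vinylketene.

The reactant holds a four-membered ring with a carbonyl group in it. C7 is the carbonyl carbon, C8 carries the methoxy group and one hydrogen, and C9 carries the nitro group. The ring double bond lies between C5 and C9. Reading across the arrow, C7-C8 breaks. C5-C9 drops to a single bond, and C9-C8 rises to a double bond. C7-C5 rises to a double bond as well, so C5 and C7 end up as the two carbons of the ketene.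

Now let us follow the forecaster through these structures. The forecaster reasoned that a methoxy group on an atom of the breaking bond should ease the opening. It reasoned that an oxygen lone pair would stabilise the orbital developing at C8. The forecaster thought that the nitro group on C9 would link up by conjugation with the methoxy end and the ketene in the product. That should leave the product well stabilised, and the forecaster reasoned that the transition state would inherit some of that stabilisation. It expected a barrier below that of a plain cyclobutenone on both counts.

Next comes the breaking bond. The forecaster pictured C7-C8 starting near a normal single-bond length and vanishing in the product. It expected that bond to be plainly stretched at the transition state, with the ring partly twisted toward the product. The forecaster argued that the lowered barrier and the stabilised product should keep the transition state from being late. It reasoned that the ring would have to twist substantially before the new pi bonds develop, and it concluded that the transition state would be central rather than early.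

We turn to the calculation now, and we take the energies first. Unless something else is named, an energy here is a free energy (harmonic, 1 atm) at ωB97M-V/def2-TZVP on geometries from B3LYP-D3(BJ)/def2-SVP in the gas phase, and a barrier is counted from the reactant at its lowest located minimum.

Across the whole step we have a reaction energy of -16.0 kcal/mol in free energy (harmonic, 1 atm) between the separate, relaxed molecules of the two sides at ωB97M-V/def2-TZVP//B3LYP-D3(BJ)/def2-SVP in the gas phase. The climb comes out as a barrier of 30.1 kcal/mol in free energy (harmonic, 1 atm) above the reactant at its lowest located minimum at ωB97M-V/def2-TZVP//B3LYP-D3(BJ)/def2-SVP in the gas phase. The blind forecast of 22.0 kcal/mol for the barrier in free energy (harmonic, 1 atm) above the reactant at its lowest located minimum at ωB97M-V/def2-TZVP//B3LYP-D3(BJ)/def2-SVP in the gas phase lies 8.1 kcal/mol under the calculated value.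

Now to the path itself. The transition state on it has a single imaginary frequency of 657i cm-1. The path runs in one stage.

Let us write up the breaking bond. Along this coordinate the optimised structures give C7-C8 measuring 1.59 Å at the reactant end of the path and then C7-C8 measuring 2.07 Å at the transition state. The forecast of 2.12 Å for C7-C8 is 0.05 Å longer than the calculated value and counts as a hit.

What about the electrons? Bond orders are Wiberg bond orders in the IAO basis and charges are IAO charges, at B3LYP-D3(BJ)/def2-SVP. At one end of the breaking bond we find a charge of 0.35 e on C7 at the reactant end of the path and then a charge of 0.37 e on C7 at the transition state. The other end carries a charge of 0.05 e on C8 at the reactant end of the path and then a charge of 0.01 e on C8 at the transition state.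

How far have the four changing bonds come? The opening bond appears as C7-C8 with a bond order of 0.43. The other three stand as C7-C5 with a bond order of 1.28, C9-C8 with a bond order of 1.18 and C5-C9 with a bond order of 1.42. On the scale of the whole step, C7-C8 has covered 52% of the way to its product bond order.

The blind forecast that the transition state would be central holds: the transition state is central.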